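In `C[C:7](/[CH:2]=[C:3](/C(F)(F)F)[CH:8]=[CH2:6])=[C:1]=O>>C[C:7]1=[CH:2][C:3](C(F)(F)F)=[CH:8][CH2:6][C:1]1=O`, C1 is the central carbon of a ketene and bears only oxygen beyond C7, C7 carries a methyl group, C6 is a methylene end bonded to C8, and a trifluoromethyl group stands on C3.

As drawn, from left to right, this step is a six-electron ring closure of a dienylketene to a cyclohexa-2,4-dienone.

The reactant is an open chain of six carbons, C1, C7, C2, C3, C8 and C6, in which the ketene unit joins through C7 to a diene with its double bonds at C2-C3 and C8-C6. C2 and C8 each carry one hydrogen. The product is a six-membered carbocyclic ketone. Its ring contains one methylene group, two carbon-carbon double bonds and a carbonyl group. On the product side, C1-C6 is the new bond, and it closes the ring. None of the reactant's bonds breaks as drawn. C1-C7 drops to a single bond, C2-C3 drops to a single bond, and C8-C6 drops to a single bond, while C7-C2 rises to a double bond and C3-C8 rises to a double bond. In the product, the carbonyl carbon C1 stands between the methyl-bearing C7 and the methylene C6.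

The geometries come from B3LYP-D3(BJ)/def2-SVP and stay the same at both levels; electronic energies in the gas phase are used throughout; reaction energies are differences between the reactant and the product, each at its lowest located minimum. This step's reaction energy is -31.1 kcal/mol at B3LYP-D3(BJ)/def2-SVP and -28.6 kcal/mol at B3LYP-D3(BJ)/def2-TZVP: a shift of +2.5 kcal/mol. Among the 127 steps counted for this class, the shift has a median of +3.3 kcal/mol, eight of ten from +2.5 kcal/mol to +4.2 kcal/mol; this step is among those counted and lies at the lower end of that span. On a further step of the class, add 3.3 kcal/mol to its reaction energy at B3LYP-D3(BJ)/def2-SVP to estimate the one at B3LYP-D3(BJ)/def2-TZVP, give or take 0.9 kcal/mol, that span's farthest reach from its median; that margin is on the change of level alone. This step by the rule: -31.1 kcal/mol plus 3.3 kcal/mol comes to -27.8 kcal/mol; the value computed at B3LYP-D3(BJ)/def2-TZVP is -28.6 kcal/mol, a gap of 0.8 kcal/mol, inside the margin.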